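Bonds to make and break, read off `CCC(=O)/[CH:7]=[CH:5]/[CH:2]=[CH:4]/COC[CH:9]=[CH2:8]>>CCC(=O)[C@H:7]1[CH2:8][C@H:9]2COC[C@H:4]2[CH:2]=[CH:5]1`: C4-C9 and C7-C8 have to be made, and the double bonds C4-C2, C5-C7 and C9-C8 have to end up as single bonds. The step drawn here, read from left to right, is an intramolecular Diels-Alder reaction.

Left side: one open chain, an ethyl ketone with its carbonyl carbon bonded to C7. The two trans double bonds C5-C7 and C4-C2 are joined through the single bond C2-C5. C4 carries a methylene, which is bonded to an ether oxygen, and that oxygen is bonded to a second methylene attached to C9. C9-C8 is the double bond at the other end of the chain, with C8 a methylene end.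

Right side: one bicyclic molecule. C2-C5 rises to a double bond, the one carbon-carbon double bond in the product. The six-membered carbocycle reads C7, C8, C9, C4, C2, C5. The five-membered ring reads C4, C9, methylene, oxygen, methylene, and it shares the C4-C9 bond with the carbocycle. C8 is a ring methylene between C7 and C9. C7 holds one hydrogen and the ketone's carbonyl carbon. C4 and C9 each hold one hydrogen and one methylene of the oxygen ring. C4, C7 and C9 are all stereocentres as drawn.

The energies are electronic, in the gas phase; both levels are run on one set of geometries, from B3LYP-D3(BJ)/def2-SVP; by reaction energy is meant the difference between the reactant and the product, each at its lowest located minimum. From M06-2X/def2-TZVP to ωB97M-V/def2-TZVP this step's reaction energy goes from -33.0 kcal/mol to -36.1 kcal/mol: a shift of -3.1 kcal/mol. In this class, with 360 steps counted, the shift has a median of -3.2 kcal/mol, eight of ten from -4.0 kcal/mol to -2.5 kcal/mol; among those counted, this step lies inside that span. As to a further step of the class, the estimate of the reaction energy at ωB97M-V/def2-TZVP is the value at M06-2X/def2-TZVP less 3.2 kcal/mol, allowing 0.8 kcal/mol (how far the span above reaches from its median); that margin is on the change of level alone. Worked on this step, -33.0 kcal/mol less 3.2 kcal/mol makes -36.2 kcal/mol; at ωB97M-V/def2-TZVP the calculation gives -36.1 kcal/mol; 0.1 kcal/mol apart, inside the margin.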